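Two bonds have to be made in `Fc1ccc([N:9]=[N+:1]=[N-:2])cc1.CC(=O)[N:3]=[C:6]=O>>CC(=O)[n:3]1[n:2][n:1][n:9](-c2ccc(F)cc2)[c:6]1=O`: N9-C6 and N2-N3. N9 is the azide nitrogen that carries the fluorophenyl ring, and N2 is the terminal azide nitrogen. C6 is the isocyanate carbon, and N3 is the isocyanate nitrogen that carries the acetyl group.

What happens to the bonds already there? N9-N1 drops to a single bond, and C6-N3 drops to a single bond. C6 keeps its oxygen, and N3 keeps its acetyl group.

What does the product look like? Read along the new connections, N9, N1, N2, N3 and C6 close a five-membered ring, with the carbonyl oxygen on C6 and the two substituents on N9 and N3.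

The step drawn here, read from left to right, is a 1,3-dipolar cycloaddition of an organic azide to an isocyanate.

Where do the geometries come from? The saddle point and the minima on both sides were optimised at B3LYP-D3(BJ)/def2-SVP, and at the saddle point the reacting atoms form a ring of five atoms. Every other level is a single point on those geometries.

Two questions remain open. How far does the barrier differ from level to level? And how far does the reaction energy differ?

Unless the sentence names something else, read every energy as electronic energy at B3LYP-D3(BJ)/def2-SVP in the gas phase and every barrier as measured from the separated molecules.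

Start with the family of the reference level. With B3LYP-D3(BJ)/def2-SVP as the reference, B3LYP/def2-SVP//B3LYP-D3(BJ)/def2-SVP gives a barrier, counted from the separated molecules, that is 5.8 kcal/mol higher, in electronic energy in the gas phase. For its sister level on another basis set, with B3LYP-D3(BJ)/def2-SVP as the reference, B3LYP-D3(BJ)/def2-TZVP//B3LYP-D3(BJ)/def2-SVP gives a barrier, counted from the separated molecules, that is 5.2 kcal/mol higher, in electronic energy in the gas phase.

Then comes a second family of levels, on two basis sets. With B3LYP-D3(BJ)/def2-SVP as the reference, M06-2X/6-311+G(d,p)//B3LYP-D3(BJ)/def2-SVP gives a barrier, counted from the separated molecules, that is 5.4 kcal/mol higher, in electronic energy in the gas phase. On the other basis set of that family, with B3LYP-D3(BJ)/def2-SVP as the reference, M06-2X/def2-TZVP//B3LYP-D3(BJ)/def2-SVP gives a barrier, counted from the separated molecules, that is 8.6 kcal/mol higher, in electronic energy in the gas phase.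

One level remains, and it shares its basis set with the reference. For this one, with B3LYP-D3(BJ)/def2-SVP as the reference, PBE0-D3(BJ)/def2-SVP//B3LYP-D3(BJ)/def2-SVP moves the barrier, counted from the separated molecules, by no more than 0.3 kcal/mol, in electronic energy in the gas phase: the two values count as about the same.

How high is the barrier itself at each level? With the saddle point and the minima on both sides kept as optimised at B3LYP-D3(BJ)/def2-SVP, the barrier in electronic energy above the separated molecules in the gas phase comes to 21.2 kcal/mol at B3LYP-D3(BJ)/def2-SVP, 27.0 kcal/mol at B3LYP/def2-SVP, 26.4 kcal/mol at B3LYP-D3(BJ)/def2-TZVP, 26.6 kcal/mol at M06-2X/6-311+G(d,p), 29.8 kcal/mol at M06-2X/def2-TZVP and 20.9 kcal/mol at PBE0-D3(BJ)/def2-SVP.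

Now the two sides of the step, in the same order of levels. The calculation assigns the step a -23.3 kcal/mol reaction energy between the separate, relaxed molecules of the two sides, in electronic energy at B3LYP-D3(BJ)/def2-SVP in the gas phase. Within the family of the reference stand a -16.8 kcal/mol reaction energy between the separate, relaxed molecules of the two sides, in electronic energy at B3LYP/def2-SVP//B3LYP-D3(BJ)/def2-SVP in the gas phase and a -14.7 kcal/mol reaction energy between the separate, relaxed molecules of the two sides, in electronic energy at B3LYP-D3(BJ)/def2-TZVP//B3LYP-D3(BJ)/def2-SVP in the gas phase. The second family has a -24.0 kcal/mol reaction energy between the separate, relaxed molecules of the two sides, in electronic energy at M06-2X/6-311+G(d,p)//B3LYP-D3(BJ)/def2-SVP in the gas phase and a -21.8 kcal/mol reaction energy between the separate, relaxed molecules of the two sides, in electronic energy at M06-2X/def2-TZVP//B3LYP-D3(BJ)/def2-SVP in the gas phase. The remaining level gives a -31.3 kcal/mol reaction energy between the separate, relaxed molecules of the two sides, in electronic energy at PBE0-D3(BJ)/def2-SVP//B3LYP-D3(BJ)/def2-SVP in the gas phase.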